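`[CH:3]#[N+:9][S-:2].c1coc([C:4]2=[CH:8]CCC2)n1>>c1coc([C@:4]23CCC[C@H:8]2[CH:3]=[N:9][S:2]3)n1`

`FC(F)[C:3]#[N+:9][S-:2].c1coc([C:4]2=[CH:8]CCC2)n1>>FC(F)[C:3]1=[N:9][S:2][C@:4]2(c3ncco3)CCC[C@H:8]12`

The pair shown is made of two reactions of a single class: from left to right as drawn, a 1,3-dipolar cycloaddition of a nitrile sulfide to an alkene each time.

One change between the two drawings: the hydrogen member has a hydrogen on C3, and the difluoromethyl member has a difluoromethyl group there. Each left-hand side holds two molecules. The first is the nitrile sulfide, a chain of three atoms: C3 is triple-bonded to N9, and N9 is singly bonded to S2, with a positive formal charge on N9 and a negative one on S2. The second, the same in both members, is a cyclopentene with an oxazole ring on one alkene carbon. That carbon is C4, its double-bond partner is C8, and C8 carries a hydrogen.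

Each right-hand side is one bicyclic molecule with two fused five-membered rings. One is the old carbocycle, and the other runs through C3, N9, S2, C4 and C8. New on the right: C3-C8 and S2-C4. C3-N9 is triple on the left and double on the right. C8-C4 is double on the left and single on the right. The formal charges are gone. The changed group stands on C3 on both sides, so it sits directly on an atom whose bonds change, in the nitrile sulfide and in the product alike.

Lower means further towards the negative; at 1.0 kcal/mol or less apart, two reaction energies are too close to call; either member's reaction energy is a difference between the separate, relaxed molecules of the two sides: right-hand side less left-hand side; the reaction energies compared are electronic ones, for the gas phase; reactants and products keep the structures optimised at B3LYP-D3(BJ)/def2-SVP, at whichever level their energy is computed.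

The hydrogen member's reaction energy at M06-2X/def2-TZVP amounts to -45.3 kcal/mol, the difluoromethyl member's to -52.5 kcal/mol: a difference of 7.2 kcal/mol, and the difluoromethyl member lies lower.

At ωB97M-V/def2-TZVP the hydrogen member shows a reaction energy of -51.4 kcal/mol, the difluoromethyl member one of -59.3 kcal/mol: a difference of 7.9 kcal/mol, and the difluoromethyl member lies lower.

The difluoromethyl member's reaction energy less the hydrogen member's equals the energy of an exchange on paper, in which the difluoromethyl member's reaction runs forwards and the hydrogen member's backwards.

The shifts from M06-2X/def2-TZVP to ωB97M-V/def2-TZVP are -6.1 kcal/mol (the hydrogen member) and -6.8 kcal/mol (the difluoromethyl member); the difference was -7.2 kcal/mol and becomes -7.9 kcal/mol: a change of 0.7 kcal/mol.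

For this class the count runs over 1,131 pairs, which draw on 621 reactions: by size, reaction energies shift by 6.0 kcal/mol in the median and differences change by 0.4 kcal/mol; eight in ten differences change by no more than 0.8 kcal/mol; of 890 pairs with a lower member at M06-2X/def2-TZVP, that member is still the lower at ωB97M-V/def2-TZVP in 823, the other one in none, and the call is too close in 67; this pair was itself counted.

On a further pair from this class, take the difference at ωB97M-V/def2-TZVP to be its value at M06-2X/def2-TZVP: within 0.8 kcal/mol of that value eight times out of ten; in 823 of the 890 ranked pairs the lower member stays the same; for a single reaction energy the median shift is 6.0 kcal/mol, two times the difference's 0.4 kcal/mol or more; agreement between the two settings is counted; the accuracy of either level is a separate matter.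

The rule, applied to this pair, misses by 0.7 kcal/mol, within the 0.8 kcal/mol allowed; and the difluoromethyl member keeps the lower reaction energy from M06-2X/def2-TZVP to ωB97M-V/def2-TZVP.

How often such an estimate holds was counted on some computed cases of the class; for further cases it may hold less often.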